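What can I read off this step's structures, atom by atom, and what stands on each side of the arrow?

Here is the labelled reaction, `C[C@H:7](c1cccc([N+](=O)[O-])c1)[c:4]1[n:5][o:2][c:6](=O)[o:9]1>>C[C@H:7](c1cccc([N+](=O)[O-])c1)[N:5]=[C:4]=[O:9].O=[C:6]=[O:2]`, and the groups at its reacting atoms can be read straight from it: C7 is a stereocentre that carries a methyl group, a hydrogen and a phenyl ring with a nitro group meta to C7, and its fourth bond runs to C4 of the heterocycle.

The step drawn here, read from left to right, is a loss of carbon dioxide from a dioxazolone to an isocyanate (the Lossen type).

The left side is one molecule, and its dioxazolone ring has five members. Within that ring, C4 is the carbon bonded to C7, with N5 and O9 as its ring neighbours. N5 is bonded to O2, and C6 lies between O2 and O9 and carries a carbonyl oxygen outside the ring.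

The right side holds two molecules. One is the isocyanate, in which N5 stands on C7 and C4 bears O9 as a double-bonded oxygen. The other is carbon dioxide, made of C6, O2 and the carbonyl oxygen that C6 carried in the ring.

C7-N5 is the new bond. C7-C4, N5-O2 and C6-O9 are gone. C4-O9 rises to a double bond, and O2-C6 rises to a double bond as well. At C7 the drawing puts N5 in the place that C4 held, with the same sense at the stereocentre on both sides.

The class is one in which one molecule becomes two; for both reaction energies the reactant side's energy is taken off the product side's: a difference between the separate, relaxed molecules of the two sides; the geometries, the harmonic frequencies and the energies all come from one level, B3LYP-D3(BJ)/def2-SVP in the gas phase. The electronic reaction energy of this step, -40.9 kcal/mol, becomes -43.5 kcal/mol with zero-point energy: the correction amounts to -2.6 kcal/mol. The correction is a change in zero-point energy, the energy that every vibration keeps even at absolute zero: where one molecule splits, some of its vibrations turn into translation and rotation of the two parts, which takes from the product side's zero-point energy. Over all 8,144 computed steps in which one molecule becomes two, whatever their class, none larger than 24 non-hydrogen atoms, the median of the corrections is -3.8 kcal/mol and four in five fall between -5.0 kcal/mol and -2.4 kcal/mol; for a step whose class is not counted, that gives: electronic reaction energy less 3.8 kcal/mol, margin 1.4 kcal/mol. For the 256 steps counted in this class alone the correction has a median of -2.6 kcal/mol and spans -2.8 kcal/mol to -2.5 kcal/mol in four cases of five; this step lies inside that range. To estimate the reaction energy with zero-point energy of a further step of this class, take 2.6 kcal/mol off its electronic reaction energy and allow 0.2 kcal/mol, as far as that range reaches from the median; it is the correction's spread that the margin measures: how accurate the reaction energy is at this level is another matter. For this step the count of molecules alone leads to -44.7 kcal/mol, the calculation to -43.5 kcal/mol: a gap of 1.2 kcal/mol, inside the count's margin of 1.4 kcal/mol. With the class's median, -40.9 kcal/mol less 2.6 kcal/mol, the estimate for this step, -43.5 kcal/mol, meets the computed value to the tenth; the nearer estimate is the class's.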